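`COC(=O)[C:7](C#N)=[N+:4]=[N-:6].COC[CH:5]=[S:8]`

Let us put the two molecules on the board and read them slowly. In the first, a diazo carbon, C7, carries two groups, an ester group and a cyano group, and it is bonded to N4, with N6 at the end of the chain. N4 bears the formal positive charge and N6 the formal negative charge. In the second, a thiocarbonyl carbon, C5, is doubly bonded to S8, and C5 carries one hydrogen and a methoxymethyl group. Drawn out, the whole step is `COC(=O)[C:7](C#N)=[N+:4]=[N-:6].COC[CH:5]=[S:8]>>COC[C@@H:5]1[N:6]=[N:4][C@@:7](C#N)(C(=O)OC)[S:8]1`.

The step drawn here, read from left to right, is a 1,3-dipolar cycloaddition of a diazo compound to a thiocarbonyl group.

Now we read the right-hand side. C7 is joined to S8 and N6 is joined to C5, so the two new bonds close a ring of five atoms: C5, N6, N4, C7 and S8. In that ring S8 stands between C7 and C5, and the pair N4 and N6 spans the opposite side. C7-N4 drops to a single bond, and S8-C5 drops to a single bond. C7 now has four different neighbours: the ester group, the cyano group, N4 and S8. C5 keeps its hydrogen and its methoxymethyl group and gains N6 as a neighbour. The formal charges of the diazo group are gone from the drawing. The ester group and the cyano group ride along on C7 with their atoms as they were.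

We want numbers along the path now. Here the level is B3LYP-D3(BJ)/def2-SVP in the gas phase, energies are told in electronic energy and a barrier is measured from the complex of the two partners, save where something else is named. Bond orders are Wiberg bond orders in the IAO basis and charges are IAO charges.

Our eyes go to the four atoms C7, S8, N6 and C5. At 25% of the stretch of the path in which the bonds change, the electronic energy at B3LYP-D3(BJ)/def2-SVP in the gas phase is 16.0 kcal/mol above the complex of the two partners, with C7-S8 at 2.66 Å (bond order 0.12), N6-C5 at 2.36 Å (0.16).

Where does the transition state lie? The transition state is reached at 46% of the stretch of the path in which the bonds change.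

And how does that position read by the bond orders? Early or late is judged here by the bond orders: on average the two forming bonds have come 36% of their way at the transition state (early under 40%, late over 60%), which makes it early; the place on the way, in per cent of the stretch, is a second measure.

How high does the transition state stand? The calculation gives a 19.4 kcal/mol barrier at B3LYP-D3(BJ)/def2-SVP in the gas phase, in electronic energy, above the complex of the two partners. Beside it stands a 21.9 kcal/mol barrier at ωB97M-V/def2-TZVP//B3LYP-D3(BJ)/def2-SVP in the gas phase, in electronic energy, above the complex of the two partners.

Along the path the bonds change in one stage.

We go on past the transition state and return to the same four atoms, C7 and S8, N6 and C5. At 98% of the stretch of the path in which the bonds change, the electronic energy at B3LYP-D3(BJ)/def2-SVP in the gas phase is 4.6 kcal/mol below the complex of the two partners, with C7-S8 at 2.00 Å (bond order 0.85), N6-C5 at 1.48 Å (0.99).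

The point at 98% of that stretch is not the path's end: its energy stands 4.5 kcal/mol above the minimum at the product end of the path. Next comes a -9.1 kcal/mol reaction energy at B3LYP-D3(BJ)/def2-SVP in the gas phase, in electronic energy, between the minima at the two ends of the path. This step's reaction energy is better taken from ωB97M-V/def2-TZVP, which on the same geometries gives -16.2 kcal/mol.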